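A formyl group and a formyloxy group share one carbon of a cyclopropane ring in the reaction `O=C[C:9]1([O:6][CH:1]=O)C[CH2:8]1>>O=C[C:9](C[CH2:8][CH:1]=O)=[O:6]`. In this step a carbon-carbon bond forms, a carbon-carbon bond breaks, a carbon-oxygen bond breaks and a carbon-oxygen single bond becomes a double bond; the steps of its class, steps that start from one molecule, taken from two public data sets and computed anew, all share this pattern of bonds between the same elements. Membership goes by the changing bonds and by which of them share an atom, not by what else the molecule bears; the largest member has 10 non-hydrogen atoms. The ring of the reactant holds three carbons: C9, C8 and one other methylene carbon. C9 is the quaternary ring carbon, and it bears the aldehyde group of the reactant and the oxygen O6. O6 in turn bears C1, the carbon of a formate group, which carries one hydrogen and a carbonyl oxygen. C8 is a methylene end of the ring, with two hydrogens and two ring carbons as neighbours in the drawing: C9 and the other methylene carbon. The ring bond C8-C9 breaks and the cyclopropane opens. C1-O6 breaks, and the new bond C8-C1 forms. C9-O6 rises to a double bond. At the saddle point the reacting atoms C1, O6, C9 and C8 form a ring of four atoms. The product is an open chain with a new ketone at C9, next to the aldehyde group, and a new aldehyde at C1, which is bonded to C8. On geometries from B3LYP-D3(BJ)/def2-SVP throughout: electronic energies in the gas phase, with barriers from the minimum at the reactant end of the path. The barrier of this step: 68.6 kcal/mol at B3LYP/def2-SVP; 67.6 kcal/mol at B3LYP-D3(BJ)/def2-SVP; the move, -1.0 kcal/mol. Its class, 107 steps computed alike, has a median of -1.2 kcal/mol for that change, with eight of ten from -2.2 kcal/mol to -0.3 kcal/mol: this step lies inside that span. For a next step computed alike expect the barrier at B3LYP-D3(BJ)/def2-SVP within 1.0 kcal/mol of its barrier at B3LYP/def2-SVP plus the class's median: of the steps counted, eight of ten or more bear that out. Left as it stands, this step's 68.6 kcal/mol at B3LYP/def2-SVP lies 1.0 kcal/mol from its barrier at B3LYP-D3(BJ)/def2-SVP; the sum with the median, 67.4 kcal/mol, is 0.2 kcal/mol off, within the allowance. This step is itself among the 107 steps counted.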